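At the reactant end of the path two separate molecules lie side by side, and every bond is still as drawn. The first is `CC(=O)[C:5]#[N+:8][O-:4]`. Its chain of three reacting atoms runs from C5 through N8 to O4. C5 carries an acetyl group, N8 bears a formal positive charge, and O4 bears a formal negative charge. The second molecule is `C[C:6]#[C:2]C(F)(F)F`, an alkyne whose two triply bonded carbons are unlike in what they carry. C6 holds a methyl group. C2 holds the trifluoromethyl group.

The product is `CC(=O)[c:5]1[n:8][o:4][c:6](C)[c:2]1C(F)(F)F`, and its drawing tells which bonds have to change. C5-C2 forms and O4-C6 forms, so the two ends of the three-atom chain become attached to the two alkyne carbons and a ring closes. As drawn, that ring has five members. In it the acetyl group on C5 and the trifluoromethyl group on C2 stand on neighbouring ring carbons, while the methyl-bearing C6 is attached to the ring oxygen O4. The formal charges on N8 and O4 are gone in the product. Within the fragments, the triple bonds C5-N8 and C2-C6 are no longer drawn as triple bonds.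

The drawings leave several things open. Does the path pass through an intermediate, or does it run through a single saddle point? Where on the path does that saddle point lie? How long are the two new bonds there, and how high is the energy? How does each of the two new bonds develop along the path?

Two conventions are needed for what comes next. For energies, barriers are counted from the complex of the two partners; unless something else is named they are given in electronic energy, in the gas phase, at B3LYP-D3(BJ)/def2-SVP. For the bonding, the bond orders are of Wiberg's kind, in the IAO basis.

On the question of an intermediate, the calculation finds that the path runs in one stage. At the saddle point the reacting atoms C5, N8, O4, C6 and C2 form a ring of five atoms. As for its place, judged by how far the bond changes have come, the transition state is early.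

The point to inspect now is the saddle point itself, where the two gaps between the fragments and the energy can be read side by side: 28% into the stretch of the path in which the bonds change, the electronic energy at B3LYP-D3(BJ)/def2-SVP in the gas phase stands at 16.4 kcal/mol above the complex of the two partners; C5-C2 is 2.32 Å long (bond order 0.25), O4-C6 is 2.23 Å long (0.21). The climb of the path is accordingly a barrier of 16.4 kcal/mol in electronic energy above the complex of the two partners at B3LYP-D3(BJ)/def2-SVP in the gas phase. A single-point energy on the same geometries yields a barrier of 18.8 kcal/mol in electronic energy above the complex of the two partners at ωB97M-V/def2-TZVP//B3LYP-D3(BJ)/def2-SVP in the gas phase.

Beyond the saddle point the question is where each new bond passes the midpoint of its own change. For the carbon-carbon bond, C5-C2 reaches half of its change at 52% of the stretch of the path in which the bonds change. For the oxygen-carbon bond, O4-C6 reaches half of its change at 58% of that stretch.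

What remains is to look at the ring on the product side of these midpoints, again at both new bonds and at the energy relative to the starting complex: 74% into the stretch of the path in which the bonds change, the electronic energy at B3LYP-D3(BJ)/def2-SVP in the gas phase stands at 20.8 kcal/mol below the complex of the two partners; C5-C2 is 1.78 Å long (bond order 0.91), O4-C6 is 1.69 Å long (0.81).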